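`C[N-:3][N+:1]#[C:2]C(F)(F)F.C/[CH:6]=[CH:7]/C>>C[N:3]1[N:1]=[C:2](C(F)(F)F)[C@@H:6](C)[C@@H:7]1C`

`C[N-:3][N+:1]#[C:2]C(F)(F)F.C/[CH:7]=[CH:6]/C=O>>C[N:3]1[N:1]=[C:2](C(F)(F)F)[C@@H:6](C=O)[C@@H:7]1C`

The two reactions drawn here belong to one class: read from left to right, each is a 1,3-dipolar cycloaddition of a nitrile imine to an alkene.

The single change: C6 carries a methyl group in the methyl member and a formyl group in the formyl member. Same nitrile imine in both. Its chain of reacting atoms runs C2, N1, N3: C2 bears the trifluoromethyl group and is triple-bonded to N1, N1 has the formal positive charge, and N3 has the formal negative charge and a methyl group. The partner is a trans alkene with the double bond C6-C7; C7 bears a methyl group and one hydrogen in both members, and C6 has one hydrogen plus the group that varies.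

Two bonds form, C2-C6 and N3-C7, and no bond breaks as drawn. C6-C7 drops to a single bond. C2-N1, triple in the nitrile imine, is drawn double in the product. Note for later: the changed group sits directly on C6, an atom that gains a new bond. In the formyl member, the carbon-oxygen double bond is drawn unchanged on both sides. Each product is a five-membered ring of N3, N1, C2, C6 and C7, with the trifluoromethyl group on C2 and methyl groups on N3 and C7.

The barriers are given in electronic energy, in the gas phase; which barrier is the lower is said only for gaps over 1.0 kcal/mol; both levels use one set of geometries, optimised at B3LYP-D3(BJ)/def2-SVP; either member's barrier starts from the separated molecules.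

At M06-2X/def2-TZVP, the methyl member has a barrier of 9.0 kcal/mol and the formyl member one of 6.5 kcal/mol; the formyl member's is the lower by 2.5 kcal/mol.

For the methyl member the barrier at ωB97M-V/def2-TZVP is 7.3 kcal/mol, for the formyl member it is 4.7 kcal/mol: the formyl member has the lower barrier, by 2.6 kcal/mol.

From M06-2X/def2-TZVP to ωB97M-V/def2-TZVP the methyl member's barrier moves by -1.7 kcal/mol and the formyl member's by -1.8 kcal/mol; with its sign, as the formyl member's barrier less the methyl member's, the gap reads -2.5 kcal/mol and then -2.6 kcal/mol: a move of 0.1 kcal/mol.

For the 115 pairs counted in this class, which 134 reactions make up, by size, the median move is 1.4 kcal/mol for a barrier and 0.2 kcal/mol for a gap, and eight gaps of ten move by 0.4 kcal/mol or less; of the 83 pairs whose gap is called at M06-2X/def2-TZVP, the order at ωB97M-V/def2-TZVP is the same in 81, the reverse in none and too close to call in 2; this pair is among those counted.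

If a further pair of this class is in question, the gap at ωB97M-V/def2-TZVP is estimated as the gap at M06-2X/def2-TZVP, plus or minus 0.4 kcal/mol in eight cases of ten; the barriers themselves move at least twice as far: 1.4 kcal/mol in the median against 0.2 kcal/mol; these numbers leave aside how near either level comes to the truth.

For this pair the gap's move is 0.1 kcal/mol: within the 0.4 kcal/mol that covers eight cases of ten; the order of the two holds, with the formyl member the lower at M06-2X/def2-TZVP as at ωB97M-V/def2-TZVP.

How often such an estimate holds was counted on some computed cases of the class; for further cases it may hold less often.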